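Look at the two partners as drawn. `CC/[CH:3]=[N+:7](/C)[CH2-:5]` has an ethyl group on C3, and C3 is double-bonded to N7. N7 carries a methyl group and the formal plus charge. C5 is a bare methylene end, singly bonded to N7, and it carries the formal minus charge. The three-atom chain C3, N7, C5 therefore has one substituted carbon end and one unsubstituted carbon end. `Cl[C:8]#[CH:4]` is a two-carbon alkyne: chlorine sits on C8, hydrogen sits on C4, and the two carbons share a triple bond. Each partner thus brings a substituted carbon and an unsubstituted carbon, and the two ends of the chain can meet the two alkyne carbons in two ways.

Way one is the substituted carbon at substituted carbon path: `CC/[CH:3]=[N+:7](/C)[CH2-:5].Cl[C:8]#[CH:4]>>CC[C@@H:3]1[N:7](C)[CH2:5][CH:4]=[C:8]1Cl`. Here C3-C8 forms and C5-C4 forms, giving `CC[C@H:3]1[C:8](Cl)=[CH:4][CH2:5][N:7]1C`. The chlorine-bearing ring carbon is bonded directly to the ethyl-bearing C3 in this product.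

Way two is the substituted carbon at unsubstituted carbon path: `CC/[CH:3]=[N+:7](/C)[CH2-:5].Cl[C:8]#[CH:4]>>CC[C@H:3]1[N:7](C)[CH2:5][C:8](Cl)=[CH:4]1`. Here C3-C4 forms and C5-C8 forms, giving `CC[C@@H:3]1[CH:4]=[C:8](Cl)[CH2:5][N:7]1C`. In this product the chlorine-bearing C8 is bonded to the methylene C5, and C4 with its hydrogen is bonded to C3.

Both products hold a five-membered ring of C3, N7, C5, C4 and C8, with the methyl group still on N7 and the formal charges gone. On either path two bonds form, C3-N7 drops to a single bond, and the carbon-carbon triple bond becomes a double bond. The atoms are identical on the two paths; the fork lies in which carbon goes to which.

The forecaster reasoned that the filled orbital of the three-atom partner would donate into the empty orbital of the alkyne. It reasoned, probably mistakenly, that the ethyl group would push electron density into C3 and make it the more nucleophilic end; that end is more likely the unsubstituted C5. The forecaster thought that chlorine would concentrate the empty orbital on C4. On the forecaster's premises, that matching should pair C3 with C4 and C5 with C8. The forecaster argued that the other path would bring the ethyl group and the chlorine atom close together and push its transition state up. The forecaster expected that the substituted carbon at unsubstituted carbon path would have the lower barrier.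

What follows is electronic energy at ωB97M-V/def2-TZVP on geometries from B3LYP-D3(BJ)/def2-SVP in the gas phase, with each barrier counted from the separated molecules, wherever nothing else is named. On the two barriers, the blind forecast that the substituted carbon at unsubstituted carbon path would have the lower barrier does not hold: the barrier in electronic energy above the separated molecules at ωB97M-V/def2-TZVP//B3LYP-D3(BJ)/def2-SVP in the gas phase on the substituted carbon at unsubstituted carbon path, 0.9 kcal/mol, and that on the substituted carbon at substituted carbon path, 0.7 kcal/mol, are about the same.

Put as a gap, the barrier in electronic energy above the separated molecules at ωB97M-V/def2-TZVP//B3LYP-D3(BJ)/def2-SVP in the gas phase of the substituted carbon at substituted carbon path and that of the substituted carbon at unsubstituted carbon path lie 0.2 kcal/mol apart, which counts as about the same. For the record in these notes, the substituted carbon at substituted carbon path and the substituted carbon at unsubstituted carbon path lie too close to name a winner.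

Now the transition states themselves. On each path the reacting atoms form a ring of five atoms there. The bond orders are of Wiberg's kind, in the IAO basis and the charges are IAO charges, at B3LYP-D3(BJ)/def2-SVP. As for the position along the path, the transition state is early in both paths. Bond by bond, C3-C8 and C5-C4 are about equally far along at the transition state of the substituted carbon at substituted carbon path, and C5-C8 and C3-C4 are about equally far along at the transition state of the substituted carbon at unsubstituted carbon path. Side by side, the two paths are about the same in the mean share of their change in bond order that the two forming bonds have made, the charge on C3, the charge on C5 and the synchronicity, all at the transition state.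

The alkyne carbons have swapped partners across the fork: C8 meets C3 on one path and C5 on the other. At its transition state the substituted carbon at substituted carbon path has C8 with a charge of -0.14 e at the transition state of the substituted carbon at substituted carbon path and C4 with a charge of -0.27 e. Across the fork, the calculation has C8 with a charge of -0.13 e at the transition state of the substituted carbon at unsubstituted carbon path and C4 with a charge of -0.28 e.

The two ring products come next. The reaction energy in electronic energy between the separate, relaxed molecules of the two sides at ωB97M-V/def2-TZVP//B3LYP-D3(BJ)/def2-SVP in the gas phase on the substituted carbon at unsubstituted carbon path, -94.1 kcal/mol, and that on the substituted carbon at substituted carbon path, -94.9 kcal/mol, are about the same.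

Back at the barriers for one more look, the barrier in electronic energy above the separated molecules at B3LYP-D3(BJ)/def2-SVP in the gas phase on the substituted carbon at unsubstituted carbon path, -1.7 kcal/mol, and that on the substituted carbon at substituted carbon path, -2.2 kcal/mol, are about the same.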